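`C[N:7]=[C:2]=Nc1ccc(C#N)cc1.C[C:1](=[O:6])[OH:9]>>C[NH:7]/[C:2](=N/c1ccc(C#N)cc1)[O:6][C:1](C)=[O:9]`

`C[N:7]=[C:2]=Nc1ccc(Cl)cc1.C[C:1](=[O:6])[OH:9]>>C[NH:7]/[C:2](=N/c1ccc(Cl)cc1)[O:6][C:1](C)=[O:9]`

The pair shown is made of two reactions of a single class: each time, from left to right as drawn, an addition of a carboxylic acid to a carbodiimide over a ring of six, giving the O-acylisourea.

Both reactions use the same carboxylic acid, with O6 double-bonded to C1 and O9 carrying H9, and both carbodiimides have a methyl group on N7. On the left-hand side of the 4-cyanophenyl member, that acid stands beside a carbodiimide whose central carbon C2 is bound to N7 and to a second nitrogen, and this second nitrogen carries a 4-cyanophenyl ring. On the left-hand side of the 4-chlorophenyl member, the acid stands beside the carbodiimide with a 4-chlorophenyl ring on that nitrogen. Each right-hand side is a single molecule, the O-acylisourea.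

In both reactions, the right-hand side has two bonds that the left-hand side lacks: N7-H9 forms and C2-O6 forms. O9-H9 breaks. N7-C2 drops to a single bond, O6-C1 drops to a single bond, and C1-O9 rises to a double bond.

The one group that changes is the ring substituent: a cyano group in the 4-cyanophenyl member, a chlorine atom in the 4-chlorophenyl member. On both sides of each reaction, it sits para to the ring carbon bound to the second nitrogen. Between that substituent and C2 lie the ring and that nitrogen, which places the group further off from the atoms whose bonds change.

The structures of reactants and products were optimised once, in the gas phase, and both media use them; both reaction energies are defined alike: the difference between the separate, relaxed molecules of the two sides, with the left-hand side subtracted; the level B3LYP-D3(BJ)/def2-SVP and electronic energy are common to the four reaction energies; reaction energies are ranked with their signs, the more negative being the lower, and not ranked at 1.0 kcal/mol or less apart.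

The reaction energies in the gas phase are -22.4 kcal/mol (the 4-cyanophenyl member) and -21.4 kcal/mol (the 4-chlorophenyl member): a difference of 1.0 kcal/mol, too close to call.

In a conductor-like polarizable continuum model of acetonitrile, -19.7 kcal/mol is computed as the reaction energy of the 4-cyanophenyl member, -18.6 kcal/mol as that of the 4-chlorophenyl member; the difference comes to 1.1 kcal/mol, and the lower value belongs to the 4-cyanophenyl member.

The 4-chlorophenyl member's reaction energy less the 4-cyanophenyl member's equals the energy of an exchange on paper, in which the 4-chlorophenyl member's reaction runs forwards and the 4-cyanophenyl member's backwards.

From the gas phase to the conductor-like model of acetonitrile, +2.7 kcal/mol is the shift of the 4-cyanophenyl member's reaction energy and +2.8 kcal/mol that of the 4-chlorophenyl member's; with its sign, the difference is +1.0 kcal/mol before and +1.1 kcal/mol after the change, 0.1 kcal/mol apart.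

From 38 reactions of this class 38 pairs were formed and counted: a pair's difference changes by a median of 0.2 kcal/mol, against 3.5 kcal/mol for a reaction energy alone, both as sizes; in eight pairs out of ten the change is 0.5 kcal/mol or less; 11 pairs can be ranked in the gas phase, and in the conductor-like model of acetonitrile the ranking is unchanged in 11, reversed in none and lost, as too close, in none; this pair is one of the pairs counted for the class.

Looking ahead to the next pair of this class, no correction is applied: the difference in the gas phase is taken over in the conductor-like model of acetonitrile, and eight times out of ten that misses by 0.5 kcal/mol or less; the ranking is kept in 11 of 11 ranked pairs; for a single reaction energy the median shift is 3.5 kcal/mol: at least twice a difference's 0.2 kcal/mol; whether the continuum model is right in itself, these counts do not say.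

This pair: a change of 0.1 kcal/mol in the difference, within the 0.5 kcal/mol that covers eight pairs in ten; the call is too close in the gas phase; in the conductor-like model of acetonitrile the lower reaction energy belongs to the 4-cyanophenyl member.

How often such an estimate holds was counted on some computed cases of the class; for further cases it may hold less often.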